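Read the reactant `C=[C:1]([CH:8]=O)/[C:3](N)=[C:5](\C)O` atom by atom. C1 carries a terminal methylene group and the formyl carbon C8. Its neighbour C3 bears the amino group and is drawn with a double bond to C5. C5 carries a methyl group and a hydroxyl group.

What must change to reach `C=[C:1]=[C:3](N)[C:5](C)(O)[CH:8]=O`? The formyl group moves. C5-C8 forms and C1-C8 breaks. C3-C5 drops to a single bond and C3-C1 rises to a double bond, so C1 becomes the middle carbon of an allene and C5 ends with four single bonds. The four reacting atoms C1, C3, C5 and C8 make a ring of four atoms at the transition state.

What would one expect from the structures alone? The forecaster reasoned that the amino group on C3 should make C5 the attacking carbon of the double bond, and, mistakenly, that the hydroxyl group would push in the same direction, when a donor on C5 in fact pushes the other way, towards C3. It reasoned that the carbonyl oxygen could take up charge for a while, so that C8 would accept the new bond readily. The forecaster concluded that the new bond would be made ahead of the loss of the old one, and that the path would therefore look like two stages around a single transition state. The forecaster thought the product should lie above the reactant, since the conjugation with the carbonyl group would be gone, and it expected a late transition state for that reason. The forecaster judged that the donor groups should bring the barrier down from that of an unactivated shift.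

Two conventions come ahead of the numbers. For the energies, the level is B3LYP-D3(BJ)/def2-SVP in the gas phase and the energies are given in electronic energy, unless something else is named; a barrier is counted from the minimum at the reactant end of the path. For the bonds, bond orders are Wiberg bond orders in the IAO basis.

Where do the atoms stand at the start of the stretch? Look at the gap between C5 and the formyl carbon, and at the bond that still ties that carbon to C1: 1% into the stretch of the path in which the bonds change, the electronic energy at B3LYP-D3(BJ)/def2-SVP in the gas phase stands at 23.3 kcal/mol above the minimum at the reactant end of the path; C5-C8 is 2.71 Å long (bond order 0.04), C1-C8 is 1.51 Å long (0.97).

The next place to look is the top of the path, with the same two contacts of C8 side by side. There, 67% into that stretch the energy stands at 46.6 kcal/mol; C5-C8 is 1.67 Å long (bond order 0.73), C1-C8 is 1.70 Å long (0.69).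

How high is the climb? The calculation gives a barrier of 46.6 kcal/mol in electronic energy above the minimum at the reactant end of the path at B3LYP-D3(BJ)/def2-SVP in the gas phase. On the same geometries the calculation gives a barrier of 44.8 kcal/mol in electronic energy above the minimum at the reactant end of the path at ωB97M-V/def2-TZVP//B3LYP-D3(BJ)/def2-SVP in the gas phase. On the height: the blind forecast of 33.0 kcal/mol for the barrier in electronic energy above the minimum at the reactant end of the path at B3LYP-D3(BJ)/def2-SVP in the gas phase came out 13.6 kcal/mol too low.

Which of the two bonds to C8 changes ahead of the other? On the sequence: the blind forecast that C5-C8 would change before C1-C8 along the path holds: along the path C1-C8 lags behind C5-C8.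

Where does the transition state lie among the bond changes? On its position: the forecast that the transition state would be late does not hold: judged by how far the bond changes have come, the transition state is central.

Does the path divide into parts? On its shape: the forecast that the path would run in two stages does not hold: along the path the bonds change in one stage.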